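2-furyl member: `N#CC[C:3]#[N+:6][S-:1].O=C/[CH:5]=[CH:7]/c1ccco1>>N#CC[C:3]1=[N:6][S:1][C@@H:5](C=O)[C@@H:7]1c1ccco1`

methoxy member: `N#CC[C:3]#[N+:6][S-:1].CO/[CH:7]=[CH:5]/C=O>>CO[C@@H:7]1[C:3](CC#N)=[N:6][S:1][C@H:5]1C=O`

The two reactions shown share their class: either one, taken from left to right as drawn, is a 1,3-dipolar cycloaddition of a nitrile sulfide to an alkene.

The single change between the two reactions is the group on C7: a 2-furyl group in the 2-furyl member, a methoxy group in the methoxy member. Left-hand side of each: the nitrile sulfide, with S1, N6 and C3 in a row, a cyanomethyl group on C3, a formal positive charge on N6 and a formal negative charge on S1; plus an alkene with the double bond C7-C5 and an aldehyde group on C5. Right-hand side of each: one molecule with a five-membered ring. S1, N6, C3, C7 and C5 are the atoms of that ring. The right-hand side has two bonds that the left-hand side lacks, C3-C7 and S1-C5. No pair of bonded atoms comes apart in either member: C3-N6 is triple on the left and double on the right, and C7-C5 is double on the left and single on the right. The formal charges on N6 and S1 are gone on the right. In both members the changed group sits directly on C7, an atom whose bonds change, on both sides. On the left, C7 is one end of the alkene double bond, next to C5. On the right, C7 is a ring atom and one end of the new bond C3-C7, next to C3 and C5. The 2-furyl group is joined to C7 through a carbon of its furan ring, the methoxy group through its oxygen, with the methyl further off.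

Both reaction energies are defined alike: the difference between the separate, relaxed molecules of the two sides, with the left-hand side subtracted; the four numbers rest on the structures optimised at B3LYP-D3(BJ)/def2-SVP, on which the harmonic frequencies are computed at the same level; the level B3LYP-D3(BJ)/def2-SVP and the gas phase are common to the four reaction energies; lower means more negative or less positive, and a lower member is named only where the two differ by more than 1.0 kcal/mol; the zero-point-corrected energy of a molecule is its electronic energy together with what its harmonic vibrations hold at absolute zero.

Taken in electronic energy, the reaction energy is -41.5 kcal/mol in the 2-furyl member's case and -38.6 kcal/mol in the methoxy member's; the difference comes to 2.9 kcal/mol, and the lower value belongs to the 2-furyl member.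

In the zero-point-corrected energy the 2-furyl member shows a reaction energy of -38.4 kcal/mol, the methoxy member one of -36.0 kcal/mol; the difference comes to 2.4 kcal/mol, and the lower value belongs to the 2-furyl member.

The difference, the methoxy member's reaction energy less the 2-furyl member's, is what a formal exchange would cost or give: the methoxy member's reaction forwards together with the 2-furyl member's backwards.

The 2-furyl member's reaction energy shifts by +3.1 kcal/mol between electronic energy and the zero-point-corrected energy; the methoxy member's shifts by +2.6 kcal/mol; the difference between the two changes by 0.5 kcal/mol, from +2.9 kcal/mol to +2.4 kcal/mol.

For this class the count runs over 1,131 pairs, which draw on 621 reactions: by size, reaction energies shift by 3.9 kcal/mol in the median and differences change by 0.3 kcal/mol; eight in ten differences change by no more than 0.7 kcal/mol; 879 pairs can be ranked in electronic energy, and in the zero-point-corrected energy the ranking is unchanged in 833, reversed in none and lost, as too close, in 46; that count includes this pair.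

On a further pair from this class, take the difference in the zero-point-corrected energy to be its value in electronic energy: within 0.7 kcal/mol of that value eight times out of ten; in 833 of the 879 ranked pairs the lower member stays the same; for a single reaction energy the median shift is 3.9 kcal/mol, two times the difference's 0.3 kcal/mol or more; whether the harmonic treatment is right in itself, these counts do not say.

In this pair the difference changes by 0.5 kcal/mol, within the rule's 0.7 kcal/mol; the ranking is the same both times: the 2-furyl member lies lower in electronic energy and in the zero-point-corrected energy.

How often such an estimate holds was counted on some computed cases of the class; for further cases it may hold less often.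

On the same geometries the more reliable ωB97M-V/def2-TZVP gives electronic reaction energies of -52.0 kcal/mol for the 2-furyl member and -47.4 kcal/mol for the methoxy member.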